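`O=[C:7]=[CH:2]Br.O=[C:6]=[CH:4]C(F)(F)F`

The bonds to be made, C2-C6 and C7-C4, link the two molecules of the reaction as drawn: `O=[C:7]=[CH:2]Br.O=[C:6]=[CH:4]C(F)(F)F>>O=[C:7]1[C@@H:2](Br)[C:6](=O)[C@H:4]1C(F)(F)F`. As drawn, from left to right, this step is a [2+2] cycloaddition of two ketenes to a cyclobutane-1,3-dione. The left side holds two separate ketenes. In bromoketene, C7 is the central carbon, doubly bonded to oxygen and to C2, and C2 bears a bromine atom and a hydrogen. In trifluoromethylketene, C6 is the central carbon, doubly bonded to oxygen and to C4, and C4 bears a trifluoromethyl group and a hydrogen. The right side holds one molecule, built on a four-membered ring of C7, C2, C6 and C4. The new bond C2-C6 joins the terminal carbon of bromoketene to the central carbon of trifluoromethylketene, and the new bond C7-C4 joins the central carbon of bromoketene to the terminal carbon of trifluoromethylketene. As drawn, no pair of bonded atoms comes apart. What is gone is the second bond between the carbons of each ketene: C2-C7 drops to a single bond, and C4-C6 drops to a single bond. In the ring, the carbonyl carbons C7 and C6 alternate with C2 and C4, and both C2 and C4 are drawn as stereocentres with a defined configuration.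

One set of geometries, optimised at B3LYP-D3(BJ)/def2-SVP, serves both levels; a reaction energy is the difference between the separate, relaxed molecules of the two sides; all energies are electronic energies in the gas phase. This step's reaction energy is -27.7 kcal/mol at B3LYP-D3(BJ)/def2-SVP and -20.2 kcal/mol at B3LYP-D3(BJ)/def2-TZVP: the reaction energy shifts by +7.5 kcal/mol. Over 52 counted steps of this class, the shift has a median of +6.9 kcal/mol, eight of ten from +6.0 kcal/mol to +8.0 kcal/mol; this step, not one of those counted, lies inside that span. With a further step of this class in hand, the class's rule gives that step's reaction energy at B3LYP-D3(BJ)/def2-TZVP as the one at B3LYP-D3(BJ)/def2-SVP plus 6.9 kcal/mol, usually to within 1.1 kcal/mol (how far that span reaches from its median); the margin tells how well the one level can stand in for the other in this class, not how accurate either is. This step by the rule: -27.7 kcal/mol plus 6.9 kcal/mol comes to -20.8 kcal/mol; at B3LYP-D3(BJ)/def2-TZVP the calculation gives -20.2 kcal/mol, a gap of 0.6 kcal/mol, inside the margin.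

How often such an estimate holds was counted on some computed cases of the class; for further cases it may hold less often.

On the same geometries the more reliable ωB97M-V/def2-TZVP gives this step a reaction energy of -26.1 kcal/mol.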